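`CC(C)(C)[C:7]1=[CH:9][C@H:6]2O[C@@H:3]1[CH:4]=[CH:5]2>>CC(C)(C)[C:7]#[CH:9].o1[cH:6][cH:5][cH:4][cH:3]1`

`Fc1cc(F)cc([C:7]2=[CH:9][C@@H:6]3O[C@H:3]2[CH:4]=[CH:5]3)c1>>Fc1cc(F)cc([C:7]#[CH:9])c1.o1[cH:6][cH:5][cH:4][cH:3]1`

The two reactions shown share their class: either one, taken from left to right as drawn, is a retro-Diels-Alder loss of an alkyne from a 7-oxanorbornadiene to a furan.

In the tert-butyl member and in the 3,5-difluorophenyl member alike, the atoms C3, C4, C5, C6, C7 and C9 and the bridging oxygen atom play the same parts. The left-hand side of each reaction is a single bicyclic molecule with bridgeheads C3 and C6. Three bridges join them: the oxygen atom, the C4-C5 double bond and the C7-C9 double bond, with C3 bonded to C7 and C6 bonded to C9. The right-hand side of each reaction is two molecules: furan, the same in both, with the oxygen atom between C3 and C6, and a terminal alkyne built on C7 and C9, with a hydrogen atom on C9. The bonds C6-C9 and C3-C7 are gone on the right-hand side. In the furan, C6-C5 and C4-C3 are double bonds, where the left-hand side has single bonds, and C5-C4 is a single bond, where the left-hand side has a double bond. C7-C9 is a triple bond in the alkyne. The one group that is changed stands on C7, an atom whose bonds change, on both sides of each reaction: a tert-butyl group in the tert-butyl member, a 3,5-difluorophenyl group in the 3,5-difluorophenyl member. In the latter group, each fluorine atom sits on a ring carbon separated by one ring carbon from the carbon bonded to C7.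

Only the kind of energy changes; level and medium stay B3LYP-D3(BJ)/def2-SVP and the gas phase; neither kind of energy has structures of its own: structures and harmonic frequencies are those of B3LYP-D3(BJ)/def2-SVP; right-hand side less left-hand side, taken between the separate, relaxed molecules of the two sides: that is either member's reaction energy; reaction energies are ranked with their signs, the more negative being the lower, and not ranked at 1.0 kcal/mol or less apart; the conditions behind a free energy are an ideal gas at 1 atm for each molecule, and 298.15 K; one molecule ends as two in both reactions: translation and rotation are gained at the cost of vibration, a gain of entropy that the free energy counts and the electronic energy does not. The reaction energies in electronic energy are 11.5 kcal/mol (the tert-butyl member) and 13.0 kcal/mol (the 3,5-difluorophenyl member): a difference of 1.5 kcal/mol, and the tert-butyl member lies lower. The tert-butyl member has a reaction energy of -4.4 kcal/mol in free energy, the 3,5-difluorophenyl member one of -2.9 kcal/mol; the two differ by 1.5 kcal/mol, with the tert-butyl member the lower. On paper, the 3,5-difluorophenyl member's reaction forwards and the tert-butyl member's backwards add up to an exchange, whose energy is the 3,5-difluorophenyl member's reaction energy less the tert-butyl member's. As the kind of energy changes, the tert-butyl member's reaction energy shifts by -15.9 kcal/mol, the 3,5-difluorophenyl member's by -15.9 kcal/mol: the difference stays at +1.5 kcal/mol, the same to the tenth. In this class, where 202 pairs of 157 reactions are counted, the median shift of a reaction energy is 15.3 kcal/mol in size, the median change of a difference 0.3 kcal/mol; eight in ten differences change by 1.3 kcal/mol or less; a lower member can be named in electronic energy in 108 pairs: in free energy the same member is lower in 94, the other in none, and the call is too close in 14; this pair is one of the pairs counted for the class. For a pair of the class that was not counted, the difference in electronic energy is kept as the estimate in free energy, with 1.3 kcal/mol either way covering eight cases out of ten; the ranking is kept in 94 of 108 ranked pairs; for a single reaction energy the median shift is 15.3 kcal/mol: at least twice a difference's 0.3 kcal/mol; the 1.3 kcal/mol reflects how the differences scatter, not how accurate the harmonic treatment is. The rule holds exactly here: the difference is the same to the tenth at both settings; the tert-butyl member stays the lower member, in electronic energy and in free energy.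

How often such an estimate holds was counted on some computed cases of the class; for further cases it may hold less often.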